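On seeing the structures, the forecaster pictured a backside displacement on a small cyclic ether, with an anionic oxygen coming in opposite the ring oxygen. The drawn reaction, `[OH-:9].FC(F)(F)[C@@H]1[CH2:5][O:2]1>>FC(F)(F)[C@H]([CH2:5][OH:9])[O-:2]`, has hydroxide on one side and a three-membered ring of two carbons and one oxygen on the other. One ring carbon is a methylene group, C5, and the second ring carbon carries the trifluoromethyl group. Two bonds change. O9-C5 forms, C5-O2 breaks, and the product is an open-chain alkoxide with its formal negative charge on O2.

The forecaster reasoned that C5, bearing only hydrogens, would be the open position of the ring. It thought that the trifluoromethyl group would draw electron density out of the ring and would stabilise the negative charge developing on O2, since the alkoxide oxygen ends up on the carbon that carries this group. The forecaster argued that a small and highly charged nucleophile, with the ring opened in the product, should make the step release a good deal of energy. From that, the forecaster inferred that the transition state should look like the starting materials, with the incoming oxygen still distant and the ring bond stretched only somewhat beyond its ring value. The forecaster assumed that the continuum solvent would temper the anion, so that the barrier would not vanish, and it reasoned that the other factors would keep the barrier down.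

The names of the two reacting molecules come next: partner A is `[OH-:9]`, which bears O9, and partner B is `FC(F)(F)[C@@H]1[CH2:5][O:2]1`, which bears O2 and C5. The geometry of the saddle point is the natural place to begin with the computed results. The optimised structure has O9-C5 at 2.21 Å at the transition state, against O9-C5 at 1.43 Å at the product end of the path. On this distance, the blind forecast of 2.08 Å for O9-C5 at the transition state was 0.13 Å too short, which counts as a hit. The ring bond starts with C5-O2 at 1.44 Å at the reactant end of the path, and the saddle point shows C5-O2 at 1.74 Å at the transition state. The forecast of 1.90 Å for C5-O2 was 0.16 Å too long.

Lengths say where the atoms are; how much bonding they carry is a separate question, and it needs a convention: the charges are IAO charges and the bond orders are of Wiberg's kind, in the IAO basis, at B3LYP-D3(BJ)/ma-def2-SVP (with p functions on hydrogen). In these terms the calculation finds O9-C5 with a bond order of 0.26 at the transition state and C5-O2 with a bond order of 0.61. Expressed as progress, O9-C5 has covered 27% of the way to its product bond order, and C5-O2 has covered 37% of the way to its product bond order. For the pair as a whole, the two forming and breaking bonds have made 32% of their change in bond order on average. As to where the saddle point lies along the path, the blind forecast that the transition state would be early holds: this is an early transition state.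

The charges can be followed on the two oxygen atoms. The incoming oxygen is O9 with a charge of -1.29 e at the reactant end of the path and O9 with a charge of -1.10 e at the transition state. The ring oxygen is O2 with a charge of -0.44 e at the reactant end of the path and O2 with a charge of -0.63 e at the transition state. Counted over whole molecules, partner A has given up 0.20 e of charge at the transition state.

What remains is the height of the barrier, and for that the convention of the energies has to be fixed: energies are given in electronic energy at ωB97M-V/def2-TZVP//B3LYP-D3(BJ)/ma-def2-SVP (with p functions on hydrogen) in a conductor-like polarizable continuum model of methanol, unless something else is named, and a barrier is counted from the separated molecules; the geometries were optimised in that medium too. A decomposition is available at the level of the geometry optimisation, in which the 0.0 kcal/mol of electronic energy to distort partner A, the 14.6 kcal/mol of electronic energy to distort partner B and the electronic interaction energy of -6.1 kcal/mol between them add up to the barrier of 8.5 kcal/mol in electronic energy above the separated molecules at B3LYP-D3(BJ)/ma-def2-SVP (with p functions on hydrogen) in a conductor-like polarizable continuum model of methanol. The overall energy change of the step is a reaction energy in electronic energy between the separate, relaxed molecules of the two sides at ωB97M-V/def2-TZVP//B3LYP-D3(BJ)/ma-def2-SVP (with p functions on hydrogen) in a conductor-like polarizable continuum model of methanol that comes to -45.2 kcal/mol. With the refined single-point energies, the approach of hydroxide to C5 meets a 6.1 kcal/mol barrier in electronic energy above the separated molecules at ωB97M-V/def2-TZVP//B3LYP-D3(BJ)/ma-def2-SVP (with p functions on hydrogen) in a conductor-like polarizable continuum model of methanol. Against this value, the blind forecast of 14.0 kcal/mol for the barrier in electronic energy above the separated molecules at ωB97M-V/def2-TZVP//B3LYP-D3(BJ)/ma-def2-SVP (with p functions on hydrogen) in a conductor-like polarizable continuum model of methanol was 7.9 kcal/mol too high.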